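The forecaster could see the two structures and the bonds that change, along with the level and the medium; it could see no number from the calculation. The step as drawn is `CC/[N:1]=[C:2](\c1ccncc1)[N:4](C)[C:8](C)=O>>CC[N:1](/[C:2](c1ccncc1)=[N:4]/C)[C:8](C)=O`. As drawn, from left to right, this step is a 1,3-shift of an acyl group between the two nitrogens of an amidine. On the left, C8, the carbonyl carbon of the acetyl group, sits on N4, which also carries a methyl group. N1 carries the ethyl group and is joined to C2 by a double bond, and C2 carries the pyridine ring. On the right, C8 sits on N1 and the double bond runs between C2 and N4. So C8-N1 forms and C8-N4 breaks, while C2-N1 drops to a single bond and N4-C2 rises to a double bond.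

The forecaster reasoned that nitrogens differing only by an ethyl and a methyl group should leave the two ends close in energy. It reasoned that such a step should have its transition state about midway. Both changing bonds should be stretched there beyond a normal single bond and should still be clearly bonding. The forecaster expected C8-N4 to be slightly shorter than C8-N1 since N4 should be the better-stabilized partner at the outset. For the climb, the lone pair on N1 would have to reach C8 at an awkward angle, and the link between N4 and the carbonyl would have to be disrupted. The forecaster judged that the good nucleophile at N1 should keep the barrier from being extreme.

Take the bond that must go. Along the path, the calculation begins with a C8-N4 distance of 1.39 Å at the reactant end of the path and next comes a C8-N4 distance of 1.68 Å at the transition state. The forecast of 1.62 Å for C8-N4 was 0.06 Å too short, which counts as a hit. The new bond finishes with a C8-N1 distance of 1.40 Å at the product end of the path, and the optimised structure has a C8-N1 distance of 1.77 Å at the transition state on the way there. The forecast of 1.70 Å for C8-N1 was 0.07 Å too short, which counts as a hit. C8-N4 at the transition state, 1.68 Å, is shorter than C8-N1, 1.77 Å.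

Now to the electrons and the bonds themselves. For this part, by bond order is meant the Wiberg bond order in the IAO basis, by charge the IAO charge, at B3LYP-D3(BJ)/def2-SVP. On the migrating carbon, the calculation sets 0.43 e on C8 at the reactant end of the path beside 0.45 e on C8 at the transition state. The departure point shows -0.20 e on N4 at the reactant end of the path beside -0.22 e on N4 at the transition state. The arrival point shows -0.25 e on N1 at the reactant end of the path beside -0.26 e on N1 at the transition state.

How far along is each bond at the top of the climb? The two bonds of the moving carbon stand with C8-N1 with a bond order of 0.54 and C8-N4 with a bond order of 0.63. Within the amidine, the computed structure has N4-C2 with a bond order of 1.40 and C2-N1 with a bond order of 1.43. C8-N1 has covered 48% of the way to its product bond order, and C8-N4 has covered 45% of the way to its product bond order. C8-N1 and C8-N4 are about equally far along at the transition state. On average the two forming and breaking bonds stand at 47% of their change in bond order at the transition state. The blind forecast that the transition state would be central holds: this is a central transition state.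

That leaves the energy. Unless something else is named, an energy here is an enthalpy at ωB97X-D/def2-SVP on geometries from B3LYP-D3(BJ)/def2-SVP in the gas phase, and a barrier is counted from the reactant at its lowest located minimum. The balance of the step comes to a reaction energy of -0.9 kcal/mol in enthalpy between the separate, relaxed molecules of the two sides at ωB97X-D/def2-SVP//B3LYP-D3(BJ)/def2-SVP in the gas phase. The climb comes out as a barrier in enthalpy above the reactant at its lowest located minimum at ωB97X-D/def2-SVP//B3LYP-D3(BJ)/def2-SVP in the gas phase that comes to 28.9 kcal/mol. The blind forecast of 28.0 kcal/mol for the barrier in enthalpy above the reactant at its lowest located minimum at ωB97X-D/def2-SVP//B3LYP-D3(BJ)/def2-SVP in the gas phase was 0.9 kcal/mol too low, which counts as a hit.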